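`[BH3-:4][NH3+:9].Fc1c(F)c(F)c([C:2](C(F)F)=[O:3])c(F)c1F>>[BH2:4][NH2:9].Fc1c(F)c(F)c([C@H:2](C(F)F)[OH:3])c(F)c1F`

`[BH3-:4][NH3+:9].FC(F)[C:2](C1CCCC1)=[O:3]>>[BH2:4][NH2:9].FC(F)[C@H:2](C1CCCC1)[OH:3]`

The two reactions shown share their class: either one, taken from left to right as drawn, is a transfer of two hydrogens from an amine borane to a carbonyl group.

One change separates the two structures: the group on C2 is pentafluorophenyl in the pentafluorophenyl member and cyclopentyl in the cyclopentyl member. Pentafluorophenyl is a benzene ring carrying five fluorines; cyclopentyl is a saturated ring of five carbons.

Left-hand side, both members: two separate molecules, the amine borane and a ketone. In the amine borane B4 carries a formal minus charge and N9 a formal plus charge. In the ketone C2 is double-bonded to O3 and also carries a difluoromethyl group.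

Right-hand side, both members: two molecules again. One is the boron-nitrogen compound, now without formal charges, with two hydrogens on B4 and two on N9. The other is an alcohol.

New on the right: H9-O3 and H4-C2. Gone from the left: H9-N9 and B4-H4. C2-O3 drops to a single bond.

Where the changed group sits: on C2 on both sides, so directly on an atom whose bonds change, attached through one of its ring carbons. It belongs to the ketone on the left and to the alcohol on the right. The amine borane and the boron-nitrogen compound do not contain it.

Lower means further towards the negative; at 1.0 kcal/mol or less apart, two reaction energies are too close to call; what is compared throughout is the electronic reaction energy in the gas phase; the four numbers rest on the structures optimised at B3LYP-D3(BJ)/def2-SVP; both reaction energies are defined alike: the difference between the separate, relaxed molecules of the two sides, with the left-hand side subtracted.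

At B3LYP/def2-SVP the reaction energy of the pentafluorophenyl member is -29.2 kcal/mol and that of the cyclopentyl member -24.4 kcal/mol; the two differ by 4.8 kcal/mol, with the pentafluorophenyl member the lower.

For the reaction energy at B3LYP-D3(BJ)/def2-SVP the calculation returns -29.9 kcal/mol for the pentafluorophenyl member and -24.8 kcal/mol for the cyclopentyl member: a difference of 5.1 kcal/mol, and the pentafluorophenyl member lies lower.

Run the cyclopentyl member's reaction forwards and the pentafluorophenyl member's backwards, on paper: the energy of that exchange is the cyclopentyl member's reaction energy less the pentafluorophenyl member's.

The step from B3LYP/def2-SVP to B3LYP-D3(BJ)/def2-SVP changes the reaction energy of the pentafluorophenyl member by -0.7 kcal/mol and that of the cyclopentyl member by -0.4 kcal/mol; the difference reads +4.8 kcal/mol at B3LYP/def2-SVP and +5.1 kcal/mol at B3LYP-D3(BJ)/def2-SVP and so changes by 0.3 kcal/mol.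

The count for this class covers 271 pairs built from 249 reactions: a reaction energy shifts by 0.5 kcal/mol in the median, a difference by 0.3 kcal/mol (sizes only); eight in ten differences change by 0.6 kcal/mol at most; of 202 pairs with a lower member at B3LYP/def2-SVP, that member is still the lower at B3LYP-D3(BJ)/def2-SVP in 187, the other one in none, and the call is too close in 15; this pair was itself counted.

Given a further pair from this class, carry the difference at B3LYP/def2-SVP over unchanged; eight times out of ten the difference at B3LYP-D3(BJ)/def2-SVP lies within 0.6 kcal/mol of that; the ranking is kept in 187 of 202 ranked pairs; for a single reaction energy the median shift is 0.5 kcal/mol, above the difference's 0.3 kcal/mol yet under two times that; the 0.6 kcal/mol reflects how the differences scatter, not how accurate either level is.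

Carried over unchanged, this pair's difference would be off by 0.3 kcal/mol, within the 0.6 kcal/mol allowed; and the pentafluorophenyl member keeps the lower reaction energy from B3LYP/def2-SVP to B3LYP-D3(BJ)/def2-SVP.

How often such an estimate holds was counted on some computed cases of the class; for further cases it may hold less often.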